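`C[C:8]#[C:6]C.C[B:9](Cl)[Cl:1]`

The bonds to be made are C8-B9 and C6-Cl1, and the bond to be broken is B9-Cl1, in `C[C:8]#[C:6]C.C[B:9](Cl)[Cl:1]>>C/[C:8](=[C:6](\C)[Cl:1])[B:9](C)Cl`. As drawn, from left to right, this step is a haloboration of an alkyne, boron and the halogen adding to one side over four centres. The alkyne `C[C:8]#[C:6]C` is a chain of four carbons in which C6 and C8 share the triple bond, and each of these two atoms bears one methyl group. The borane `C[B:9](Cl)[Cl:1]` has a three-coordinate boron, B9, bonded to one methyl group and two chlorine atoms, one of which is Cl1. Neither molecule carries a formal charge. C8 takes B9 and C6 takes Cl1, while B9-Cl1 breaks and C8-C6 drops to a double bond. In the product `C[B:9](Cl)/[C:8](C)=[C:6](/C)[Cl:1]`, C8 now bears a methyl group and boron, C6 bears a methyl group and chlorine, and boron and chlorine stand cis across the double bond. Measured from the separated molecules, the two barriers share one level, B3LYP-D3(BJ)/def2-SVP, which also gave geometries and harmonic frequencies; each gas counts as ideal, 1 atm, 298.15 K; in this class two molecules meet at the saddle point. A Gibbs free energy of activation adds to the electronic barrier the changes in zero-point energy, thermal enthalpy and, times minus the temperature, entropy. For this step the calculation gives 10.8 kcal/mol in electronic energy and 25.5 kcal/mol in free energy: its correction is +14.7 kcal/mol. Taken alone the entropy term amounts to +14.4 kcal/mol; joining two freely moving molecules into one unit at the saddle point trades translation and rotation for vibration. Four in five of 59 counted steps of the class show a correction from +10.4 kcal/mol to +13.9 kcal/mol, median +12.3 kcal/mol; this step's correction lies over that range. A margin of 1.9 kcal/mol around the electronic barrier plus 12.3 kcal/mol took in at least four in five of these steps: keep it for a further step. For this step the sum is 23.1 kcal/mol, the computed barrier 25.5 kcal/mol: a gap of 2.4 kcal/mol, outside the margin.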